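A: Start with the drawing. Both `C[Si](C)(C)O[CH:9]1[CH2:2][C:7](=O)[CH2:4]1` and `O=[C:7]1[CH2:2][CH:9](Br)[CH2:4]1` are four-membered rings holding a ketone. In each, C7 bears the carbonyl oxygen, C2 and C4 are methylene carbons, and C9, joined to both of these, carries the group that differs: trimethylsiloxy in one member, bromo in the other.

B: Which bonds have to go?

A: Reading `C[Si](C)(C)O[C@H:9]1[CH2:2][C:7](=O)[CH2:4]1>>C[Si](C)(C)O[CH:9]=[CH2:4].O=[C:7]=[CH2:2]`, C2-C9 and C4-C7 break. C2-C7 rises to a double bond in the ketene, and C9-C4 rises to a double bond in the alkene that keeps the group.

B: So the group stands on an atom that loses a bond?

A: Yes, C9 loses C2-C9 and keeps the group.

B: What would one expect from the structures alone?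

A: The forecaster reasoned that C9 would run short of electrons as C2-C9 stretched. It reasoned that the barrier would depend on how well the group on C9 could support that center. The forecaster judged the oxygen of the trimethylsiloxy group a strong donor through its lone pair, and it judged bromine a weak one. The forecaster expected the trimethylsiloxy member to have the lower barrier, and it guessed a size for the gap. For the energies, the level is ωB97M-V/def2-TZVP//B3LYP-D3(BJ)/def2-SVP in the gas phase and the energies are given in electronic energy, unless something else is named; a barrier is counted from the reactant at its lowest located minimum. On the order of the two members, the blind forecast that the trimethylsiloxy member would have the lower barrier holds: the barrier in electronic energy above the reactant at its lowest located minimum at ωB97M-V/def2-TZVP//B3LYP-D3(BJ)/def2-SVP in the gas phase for the trimethylsiloxy member, 44.9 kcal/mol, is lower than that for the bromo member, 60.7 kcal/mol. The blind forecast of 5.0 kcal/mol for the gap by which the trimethylsiloxy member would lie below the other, both barriers taken in electronic energy above the reactant at its lowest located minimum at ωB97M-V/def2-TZVP//B3LYP-D3(BJ)/def2-SVP in the gas phase, came out 10.8 kcal/mol too small.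

B: Put from one member to the other?

A: The barrier in electronic energy above the reactant at its lowest located minimum at ωB97M-V/def2-TZVP//B3LYP-D3(BJ)/def2-SVP in the gas phase of the trimethylsiloxy member lies 15.8 kcal/mol below that of the bromo member.

B: Now the transition states. Start at the atom carrying the group: how long is C2-C9, and how long is C4-C7?

A: The optimised structures have C2-C9 at 2.63 Å and C4-C7 at 1.68 Å at the transition state of the trimethylsiloxy member, and C2-C9 at 2.63 Å and C4-C7 at 1.71 Å at the transition state of the bromo member.

B: What about the bond orders of those two breaking bonds?

A: By bond order is meant the Wiberg bond order in the IAO basis, at B3LYP-D3(BJ)/def2-SVP. The two members are about the same in the C2-C9 distance and the mean share of their change in bond order that the two breaking bonds have made, all at the transition state. Member by member, at the transition state of the trimethylsiloxy member, C4-C7 is less advanced than C2-C9, and at the transition state of the bromo member, C4-C7 is less advanced than C2-C9.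

B: How evenly do the two bonds change?

A: The synchronicity at the transition state of the bromo member, 0.64, is larger than that at the transition state of the trimethylsiloxy member, 0.52.

B: And the place of the saddle point along the path?

A: The transition state is central in both members.

B: Where does each step end?

A: The reaction energy in electronic energy between the separate, relaxed molecules of the two sides at ωB97M-V/def2-TZVP//B3LYP-D3(BJ)/def2-SVP in the gas phase for the bromo member, 27.3 kcal/mol, is higher than that for the trimethylsiloxy member, 24.8 kcal/mol.

B: What of the level used for the geometries?

A: The barrier in electronic energy above the reactant at its lowest located minimum at B3LYP-D3(BJ)/def2-SVP in the gas phase for the trimethylsiloxy member, 38.6 kcal/mol, is lower than that for the bromo member, 53.8 kcal/mol.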